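The forecaster could see the drawn structures, the bonds that change, the level and the medium. It could see no energy, no length and no bond order of the calculation.

What lay before it was this step: `O=C[C:6]([CH:9]=[CH2:8])=[CH2:7].Fc1cccc(C[CH:2]=[O:3])c1>>O=C[C:6]1=[CH:9][CH2:8][O:3][C@H:2](Cc2cccc(F)c2)[CH2:7]1`.

As drawn, from left to right, this step is a hetero-Diels-Alder reaction of a diene with a heterodienophile.

Partner A is `[CH2:8]=[CH:9][C:6](=[CH2:7])C=O`, which bears C6, C7, C8 and C9, and partner B is `[O:3]=[CH:2]Cc1cccc(F)c1`, which bears C2 and O3.

Which bonds change? C7-C2 and C8-O3 form, and the product carries a six-membered ring of C2, O3, C8, C9, C6 and C7, with the formyl group on C6. C2-O3 drops to a single bond. C7-C6 and C9-C8 drop to single bonds, and C6-C9 rises to a double bond.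

What should the climb cost? The forecaster judged the electronic matching to be poor. It reasoned that the formyl group on C6 would draw density out of the diene and that the carbonyl of partner B would itself be short of electrons. It expected weak orbital overlap to make the climb costly.

How should the two new bonds compare at the saddle point? The forecaster reasoned that C2 would be the electrophilic carbon of a strongly polarized carbonyl. It expected O3 to be a poor bond former toward C8. It thought that C7 would carry substantial frontier orbital amplitude. The contact between C7 and C2 should be the favourable one, so C7-C2 should stand considerably closer to its final length than C8-O3.

Where should the transition state lie along the path? The forecaster reasoned that a moderately exothermic step with the barrier it had in mind should put the transition state neither very early nor very late. It concluded that the position would be central.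

How high is the barrier? What follows is enthalpy at ωB97M-V/def2-TZVP on geometries from B3LYP-D3(BJ)/def2-SVP in the gas phase, with each barrier counted from the separated molecules, wherever nothing else is named. The calculation gives a barrier of 23.0 kcal/mol at ωB97M-V/def2-TZVP//B3LYP-D3(BJ)/def2-SVP in the gas phase, in enthalpy, above the separated molecules. The blind forecast of 26.0 kcal/mol for the barrier in enthalpy above the separated molecules at ωB97M-V/def2-TZVP//B3LYP-D3(BJ)/def2-SVP in the gas phase proved 3.0 kcal/mol too high. For the step as a whole, the computed result is a reaction energy of -29.1 kcal/mol at ωB97M-V/def2-TZVP//B3LYP-D3(BJ)/def2-SVP in the gas phase, in enthalpy, between the separate, relaxed molecules of the two sides.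

How far apart are the reacting atoms at the saddle point? The optimised structure has C7-C2 measuring 2.01 Å at the transition state. The forecast of 2.05 Å for C7-C2 proved 0.04 Å too long, which counts as a hit. Next comes C8-O3 measuring 2.09 Å. The forecast of 2.40 Å for C8-O3 proved 0.31 Å too long. The path ends with C7-C2 measuring 1.53 Å at the product end of the path and C8-O3 measuring 1.41 Å.

What motion carries the system over the saddle point? The structure has a single imaginary frequency of 580i cm-1. C7-C2 makes up 70% of the stretching of the two forming bonds in the imaginary mode, and C8-O3 makes up 30% of the stretching of the two forming bonds in the imaginary mode.

Which way does charge move between the partners? By bond order is meant the Wiberg bond order in the IAO basis, by charge the IAO charge, at B3LYP-D3(BJ)/def2-SVP. Partner A has given up 0.17 e of charge at the transition state, and partner B has taken up 0.17 e of charge at the transition state.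

How far have the bonds come? The saddle point carries C7-C2 with a bond order of 0.48 at the transition state and C8-O3 with a bond order of 0.33. Among the bonds of the old framework it has C6-C9 with a bond order of 1.35 and C7-C6 with a bond order of 1.35, along with C9-C8 with a bond order of 1.50 and C2-O3 with a bond order of 1.44. C7-C2 has covered 48% of the way to its product bond order, and C8-O3 has covered 33% of the way to its product bond order. On average the two forming bonds stand at 41% of their change in bond order, with a synchronicity of 0.82 at the transition state. Along the path the bonds change in one stage. The blind forecast that the transition state would be central holds: the saddle point is central.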